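`c1ccc([CH:1]=[N+:9]=[N-:5])cc1.C[C:7](C)=[S:2]`

Find C1-S2 and N5-C7 in this step, and tell me which side has them: `c1ccc([CH:1]=[N+:9]=[N-:5])cc1.C[C:7](C)=[S:2]>>C[C:7]1(C)[N:5]=[N:9][C@H:1](c2ccccc2)[S:2]1`. The step drawn here, read from left to right, is a 1,3-dipolar cycloaddition of a diazo compound to a thiocarbonyl group.

What do you have on the left? Two separate molecules. One is phenyldiazomethane: its carbon C1 carries a phenyl ring and a hydrogen and is double-bonded to N9. N9 bears the formal plus charge, and the end nitrogen N5 bears the formal minus charge. The other is thioacetone, where C7 carries two methyl groups and is double-bonded to the sulfur S2.

And on the right? You have one molecule, a five-membered ring of C1, S2, C7, N5 and N9. Which side holds your two bonds, then? The right one: C1-S2 forms, joining the diazo carbon to the sulfur, and N5-C7 forms, joining the end nitrogen to the carbon of the thiocarbonyl group.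

Does anything break outright? Nothing in the drawing does. C1-N9 drops to a single bond, and S2-C7 drops to a single bond. The formal charges on N5 and N9 are gone on the product side.

What becomes of the substituted carbons? C1 is a stereocentre in the product, drawn as one configuration, and C7, with its two methyl groups, is none.

Throughout this class two molecules become one; a reaction energy here is the product side's energy less the reactant side's, taken between the separate, relaxed molecules of the two sides; geometries, harmonic frequencies and energies are all computed at B3LYP-D3(BJ)/def2-SVP in the gas phase. In electronic energy the reaction energy is -26.0 kcal/mol, with zero-point energy -22.3 kcal/mol: this step's correction comes to +3.7 kcal/mol. Joining two molecules into one turns part of their free motion into vibrations; each vibration holds zero-point energy even at absolute zero, and the product side carries more of that energy. Over all 22,029 computed steps in which two molecules become one, whatever their class, none larger than 28 non-hydrogen atoms, +4.5 kcal/mol is the median correction, and from +3.4 kcal/mol to +5.6 kcal/mol lie four in five; for a similar step of a class not counted here: add 4.5 kcal/mol to its electronic reaction energy; margin 1.1 kcal/mol. That margin comes from the classes counted, most of them cycloadditions, and holds less often outside them. In this class by itself 71 steps are counted: a median correction of +4.0 kcal/mol, with four in five from +3.4 kcal/mol to +4.7 kcal/mol; this step's own correction lies inside that range. Knowing the class sharpens the estimate: add 4.0 kcal/mol to the electronic reaction energy of a further step to reach the one with zero-point energy, margin 0.7 kcal/mol, that range's farthest reach from its median; what the margin covers is the correction's spread, not the error of a reaction energy. The coarser rule, worked on this step, gives -21.5 kcal/mol where the calculation has -22.3 kcal/mol: 0.8 kcal/mol apart, inside the coarser rule's margin of 1.1 kcal/mol. With the class known, -26.0 kcal/mol plus 4.0 kcal/mol comes to -22.0 kcal/mol, which leaves 0.3 kcal/mol to the computed -22.3 kcal/mol, inside the class's margin of 0.7 kcal/mol; on this step the class's rule is the closer of the two.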